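A: The forecaster had the structures in front of it, the bonds that change, the level, the medium and what was asked. It had no number of the calculation, neither an energy nor a length. The reaction as it saw it: `CC[n:6]1[n:2][c:9](-c2ccc(Cl)cc2)[o:3][c:1]1=O>>CC[N-:6][N+:2]#[C:9]c1ccc(Cl)cc1.O=[C:1]=[O:3]`.

B: Read me the reactant.

A: The reactant is a five-membered ring. N6 carries the ethyl group, C9 carries the chlorophenyl group, and C1 carries the exocyclic oxygen. N2 is bonded to N6 and C9, and O3 links C9 to C1.

B: And what goes?

A: C9-O3 and N6-C1 break, which leaves carbon dioxide on one side and the open chain of N6, N2 and C9 on the other. In that chain, N2 bears a formal plus charge and N6 a formal minus charge. As drawn, from left to right, this step is a loss of carbon dioxide from a 1,3,4-oxadiazol-2(3H)-one to a nitrile imine.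

B: Where did the forecaster see the cost?

A: The forecaster reasoned that the departure of carbon dioxide is the gain, and that the price is the building of the nitrile imine. It judged that ring fragmentations of this sort need high temperatures, and it inferred its figure for the free energy barrier from that.

B: And the two bonds that break?

A: It reasoned that C9-O3 was an ordinary single bond whose cleavage lets C9-N2 contract toward a triple bond, so that bond should be the further along at the transition state. The forecaster thought N6-C1 had partial amide character. It reasoned that this bond would be pulled apart only as charge built up on N6, and that it should lag.

B: Did that give it a view of the saddle point as a whole?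

A: The forecaster assumed the products to be less stable than the closed ring. It reasoned that the fragments would already need the shape of a straight carbon dioxide and a bent dipole, so the transition state should come late.

B: Then the calculation. Where do the two sides stand?

A: Here the level is ωB97M-V/def2-TZVP//B3LYP-D3(BJ)/def2-SVP in the gas phase, energies are told in free energy (low modes after Grimme, 1 atm) and a barrier is measured from the reactant at its lowest located minimum, save where something else is named. As for the whole reaction, the calculation has a reaction energy of 37.4 kcal/mol in free energy (low modes after Grimme, 1 atm) between the separate, relaxed molecules of the two sides at ωB97M-V/def2-TZVP//B3LYP-D3(BJ)/def2-SVP in the gas phase.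

B: And the climb to the saddle point?

A: The calculation gives a 57.0 kcal/mol barrier in free energy (low modes after Grimme, 1 atm) above the reactant at its lowest located minimum at ωB97M-V/def2-TZVP//B3LYP-D3(BJ)/def2-SVP in the gas phase. The blind forecast of 36.0 kcal/mol for the barrier in free energy (low modes after Grimme, 1 atm) above the reactant at its lowest located minimum at ωB97M-V/def2-TZVP//B3LYP-D3(BJ)/def2-SVP in the gas phase turned out 21.0 kcal/mol too low.

B: Now the ring bonds. Take C9-O3.

A: The optimised structures have C9-O3 at 1.36 Å at the reactant end of the path and C9-O3 at 2.48 Å at the transition state. The forecast of 2.05 Å for C9-O3 turned out 0.43 Å too short.

B: And N6-C1?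

A: This bond stands at N6-C1 at 1.37 Å at the reactant end of the path and N6-C1 at 1.66 Å at the transition state. The forecast of 1.85 Å for N6-C1 turned out 0.19 Å too long.

B: How far has each bond come in terms of bonding?

A: Bond orders are Wiberg bond orders in the IAO basis and charges are IAO charges, at B3LYP-D3(BJ)/def2-SVP. The saddle point has a bond order of 0.11 for C9-O3 at the transition state and a bond order of 0.62 for N6-C1.

B: What of the bonds that stay?

A: Those come out as a bond order of 2.22 for C9-N2, a bond order of 1.58 for C1-O3 and a bond order of 1.26 for N2-N6.

B: Where does the charge on the ring oxygen go?

A: The computed charges run from -0.31 e on O3 at the reactant end of the path to -0.53 e on O3 at the transition state.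

B: So how far along is the whole step?

A: C9-O3 has made 90% of its change in bond order, and N6-C1 has made 47% of its change in bond order. The two breaking bonds have made 68% of their change in bond order on average, with a synchronicity of 0.69 at the transition state. At the transition state, C9-O3 is further along than N6-C1. The blind forecast that the transition state would be late holds: the transition state is late.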